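Trust only what is drawn: `C[NH:2][CH2:9][C:6](C)(N)[NH:4]O>>C[NH:2][C:6](C)(N)[CH2:9][NH:4]O`. C6 carries a methyl group, an amino group and N4, and N4 bears a hydroxyl group. Its neighbour C9 is a methylene that carries N2, the nitrogen of the methylamino group. Read from the two sides of the arrow, C6-N4 breaks and C9-N2 breaks, while C6-N2 forms and C9-N4 forms. So the two nitrogens trade places on C6 and C9. In the calculation, the reacting atoms form a ring of four atoms at the transition state.

What should such a swap cost? The forecaster reasoned that the migrating nitrogens would be bonded to both carbons at once with poor overlap. It reasoned that both bonds to carbon would have to weaken at the same time. The barrier should carry that cost.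

Would the two halves run alike? The forecaster argued that the lone pair of the amino group would stabilize C6 once N4 left. It reasoned that the hydroxyl group on N4 would make C6-N4 the weakest bond, and that bare C9 would part with N2 less readily. C6-N4 should break sooner than C6-N2 should form. The forecaster expected that staggering to give a path in two stages through one transition state. The forecaster expected a small overall energy change to keep that transition state central.

A sceptic fixes the terms before reading a value: unless something else is named, an energy here is an electronic energy at B3LYP-D3(BJ)/def2-SVP in the gas phase, and a barrier is counted from the minimum at the reactant end of the path; and by bond order is meant the Wiberg bond order in the IAO basis.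

How long are C6-N4 and C9-N2 partway up the climb? At 49% of the stretch of the path in which the bonds change the electronic energy at B3LYP-D3(BJ)/def2-SVP in the gas phase is 86.9 kcal/mol above the minimum at the reactant end of the path, with C6-N2 at 2.29 Å (bond order 0.07), C9-N4 at 2.15 Å (0.20), C6-N4 at 2.40 Å (0.29), C9-N2 at 1.88 Å (0.63). Where on the stretch does the saddle point lie? The transition state lies at 57% of the stretch of the path in which the bonds change. And how do all four bonds stand at that point? At 57% of the stretch of the path in which the bonds change the electronic energy at B3LYP-D3(BJ)/def2-SVP in the gas phase is 92.3 kcal/mol above the minimum at the reactant end of the path, with C6-N2 at 2.25 Å (bond order 0.15), C9-N4 at 2.03 Å (0.38), C6-N4 at 2.45 Å (0.15), C9-N2 at 2.02 Å (0.41).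

How high is that summit by each of two methods? The calculation gives a barrier in electronic energy above the minimum at the reactant end of the path at ωB97M-V/def2-TZVP//B3LYP-D3(BJ)/def2-SVP in the gas phase that comes to 99.6 kcal/mol. The path itself has a barrier in electronic energy above the minimum at the reactant end of the path at B3LYP-D3(BJ)/def2-SVP in the gas phase that comes to 92.3 kcal/mol. The blind forecast of 52.0 kcal/mol for the barrier in electronic energy above the minimum at the reactant end of the path at B3LYP-D3(BJ)/def2-SVP in the gas phase was 40.3 kcal/mol too low.

Is that saddle point a midpoint by the bonds as well? The blind forecast that the transition state would be central holds: the four forming and breaking bonds have made 50% of their change in bond order at the transition state, on average: by that measure (under 40% early, over 60% late) it is central; where it lies on the way, in per cent of the stretch, is another measure. How many stages does the path run in? The blind forecast that the path would run in two stages does not hold: the path has a single stage. Which of the two bonds at C6 moves sooner? The forecast that C6-N4 would change before C6-N2 along the path holds: along the path C6-N4 changes before C6-N2. In numbers, C6-N4 is half changed at 35% of the stretch of the path in which the bonds change, and C6-N2 is half changed at 76% of that stretch.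

Now the two bonds that form: how do C6-N2 and C9-N4 stand at the far edge of the stretch? At 98% of the stretch of the path in which the bonds change the electronic energy at B3LYP-D3(BJ)/def2-SVP in the gas phase is 31.0 kcal/mol above the minimum at the reactant end of the path, with C6-N2 at 1.85 Å (bond order 0.77), C9-N4 at 1.47 Å (0.99), C6-N4 at 2.56 Å (0.03), C9-N2 at 2.49 Å (0.02). At 98% of that stretch the path is not yet at its end: the energy there lies 29.5 kcal/mol above the minimum at the product end of the path. The step carries a 1.5 kcal/mol reaction energy in electronic energy between the minima at the two ends of the path at B3LYP-D3(BJ)/def2-SVP in the gas phase.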